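Read the groups off the drawing first: `c1ccccc1C#C/C(=C\CO/[N:3]=[C:1]1\[C@H]2CCN([CH2:7]1)C2)C.c12C(=O)[N:8](C(=O)c2cccc1)[O:4]>>[C@@H]12CN(CC1)[CH:7]/[C:1]2=[N:3]/OC/C=C(\C#Cc1ccccc1)C.[OH:4][N:8]1C(=O)c2ccccc2C1=O`. In the substrate, C7 is a ring carbon of the bicyclic cage. It carries H7 and stands between the tertiary amine nitrogen and C1, and C1 is joined by a double bond to N3 of the oxime ether. In the phthalimide oxyl, O4 sits on N8, and N8 stands between the two carbonyl groups of the imide ring.

Which bonds have to change? C7-H7 breaks and H7-O4 forms.

In kind, the step is a hydrogen atom transfer to the phthalimide N-oxyl radical.

What should the neighbouring groups do? From the structures one would expect C7 to be doubly activated. A radical developing there should spread into the carbon-nitrogen double bond, and it should also draw on the amine lone pair. The forecaster reasoned that the rigid cage would limit that lone pair overlap. The forecaster judged the C7-H7 bond to be weaker than the H7-O4 bond formed. The forecaster concluded that the transition state should be slightly early. The C7-H7 bond should be stretched only moderately, and the H7-O4 distance should stay a little longer. The electrophilic oxyl and the electron-rich site should help the transition state through partial charge transfer. Against this, the forecaster argued that a stabilised radical would carry an intrinsic barrier. The barrier should come from the balance of these two arguments.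

What do the two reacting bonds measure? The breaking bond has C7-H7 measuring 1.09 Å at the path's reactant end, and the forming bond has H7-O4 of length 0.98 Å at the path's product end. Between these two pictures stand 1.24 Å for H7-O4 and 1.31 Å for C7-H7 in the transition structure.

The forecast of 1.29 Å for H7-O4 turned out 0.05 Å too long. The forecast of 1.25 Å for C7-H7 came out 0.06 Å too short.

What do the bonds next to the reacting atoms show? Beside C7, the computation gives C1-C7 measuring 1.52 Å at the path's reactant end, a C1-C7 distance of 1.48 Å in the transition structure and a C1-C7 distance of 1.40 Å at the product end. The oxime group shows N3-C1 measuring 1.27 Å at the path's reactant end, an N3-C1 distance of 1.27 Å at the transition state and an N3-C1 distance of 1.31 Å at the product end. On the oxyl side come an N8-O4 distance of 1.25 Å at the path's start, an N8-O4 distance of 1.32 Å in the transition state and an N8-O4 distance of 1.36 Å at the path's product end.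

How large is the barrier? Values are gas-phase electronic energy, counted from the two partners' complex. The origin of structures and energies is OrbMol v2 (a neural network potential). The potential was fitted to ωB97M-V/def2-TZVPD. The electronic energies were corrected by a small network taught on similar steps at the potential's target DFT level. The calculation arrives at a barrier of 20.8 kcal/mol. The blind guess of 9.0 kcal/mol for the barrier was 11.8 kcal/mol too low. The start is one located arrangement of the partners, in one conformer, which need not be the lowest.

And the products? For them the step has a reaction energy of 7.8 kcal/mol from the first minimum to the last, the products lying together as one complex. At this level and between these complexes the step is uphill, so the guess that C7-H7 is weaker than the H7-O4 bond formed did not hold. Electronic energies hold no zero-point energy, and a hydrogen moves in this step.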